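Student: How do I read this step from its structures, and what do I allow for on its barrier?

Tutor: Take the step as drawn: `CO[CH2:4][C@H:3](C)[O:8][C:1](SC)=[S:7]>>CO/[CH:4]=[CH:3]/C.CS[C:1](=[O:8])[SH:7]`. The step drawn here, read from left to right, is a Chugaev elimination.

Start with the groups on the reacting atoms. The reactant `CO[CH2:4][C@H:3](C)[O:8][C:1](=[S:7])SC` has a chain of three carbons. The middle one, C3, is a stereocentre: it carries a methyl group, one hydrogen and O8, and it is bonded to C4. C4 is a methylene carbon that carries H4, a second hydrogen and a methoxy group. O8 links C3 to C1. C1 bears no hydrogen: its three neighbours are O8, the thione sulfur S7 and the sulfur of a methylthio group. H4 and S7 share no bond in the reactant.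

Now read across the arrow. Six bonds change in this one step: one forms, two break and three change their order. The H4-C4 bond breaks and the new H4-S7 bond forms. The C3-O8 bond breaks as well. C4-C3 rises to a double bond, O8-C1 rises to a double bond, and C1-S7 drops to a single bond. At the saddle point the reacting atoms H4, C4, C3, O8, C1 and S7 form a ring of six atoms.

Two molecules come out. In `C/[CH:3]=[CH:4]/OC`, C4 now bears the methoxy group and one hydrogen, C3 bears the methyl group and one hydrogen, and these two groups stand trans as drawn. In `CS[C:1](=[O:8])[SH:7]`, C1 bears a carbonyl oxygen, the methylthio group and S7, and S7 now bears the former H4.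

Geometries from B3LYP-D3(BJ)/def2-SVP; on them electronic energies in the gas phase, barriers from the reactant at its lowest located minimum. The barrier of this step: 35.4 kcal/mol at B3LYP-D3(BJ)/def2-SVP; 33.5 kcal/mol at B3LYP-D3(BJ)/def2-TZVP; the move, -1.9 kcal/mol. Of its class 94 steps are computed alike: for them that move has a median of -1.6 kcal/mol, and eight of ten lie between -2.3 kcal/mol and -1.0 kcal/mol: this step lies inside that span. A next step of this class computed alike: its barrier at B3LYP-D3(BJ)/def2-SVP plus the class's median, give or take 0.7 kcal/mol, is what to expect at B3LYP-D3(BJ)/def2-TZVP: it held in eight of ten or more of these steps. For this step the sum is 33.8 kcal/mol and the barrier at B3LYP-D3(BJ)/def2-TZVP 33.5 kcal/mol: 0.3 kcal/mol apart, within the allowance; taken as it is, the barrier at B3LYP-D3(BJ)/def2-SVP misses that at B3LYP-D3(BJ)/def2-TZVP by 1.9 kcal/mol; this step is one of the 94 steps counted.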